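Which bonds change in the step `C[NH:4]O.[H]/N=[C:7](\N)[C:9]#N>>C[N:4](O)[C:9]#N.[H]/N=[CH:7]\N`, and how high is its barrier? H4-C7 and N4-C9 must form, while N4-H4 and C7-C9 must break. The class of this step gathers steps that start from two molecules, drawn from a public data set and recomputed at one level, in each of which, as here, a carbon-hydrogen bond forms, a carbon-nitrogen bond forms, a carbon-carbon bond breaks and a hydrogen-nitrogen bond breaks. The class takes in which changing bonds share an atom and leaves out all else in a structure; in size the members go up to 10 non-hydrogen atoms.

One molecule is a hydroxylamine: its nitrogen N4 bears a methyl group, a hydroxyl group and H4, the one hydrogen on N4. The other molecule is built around C7, which carries three groups: a doubly bonded imine nitrogen with one hydrogen, an amino group, and a cyano group attached through its carbon C9. As drawn, C7 bears no hydrogen, and C9 has a triple bond to its nitrogen and a single bond to C7. The reacting atoms of the hydroxylamine are N4 and H4; those of the other molecule are C7 and C9. At the saddle point the reacting atoms H4, N4, C9 and C7 form a ring of four atoms. One product has N4 bearing the cyano group through the new N4-C9 bond, beside its methyl and hydroxyl groups. The other has C7 bearing the former H4 through the new H4-C7 bond, beside its imine nitrogen and amino group.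

B3LYP-D3(BJ)/def2-SVP, gas phase, for energies, geometries and harmonic frequencies alike; in this class two molecules meet at the saddle point, and both barriers count from the separated molecules. At absolute zero the vibrations still hold energy, the zero-point energy; its change up to the saddle point corrects the electronic barrier. This step has an electronic barrier of 70.4 kcal/mol; with zero-point energy it stands at 68.4 kcal/mol: a correction of -2.0 kcal/mol. Four in five of 88 counted steps of the class show a correction from -2.9 kcal/mol to -0.5 kcal/mol, median -1.9 kcal/mol; this step's correction lies inside that range. An estimate for a further step of the class: its electronic barrier with 1.9 kcal/mol taken off, give or take 1.4 kcal/mol; at least four counted steps in five bear that out. Here: 68.5 kcal/mol with the median correction, 68.4 kcal/mol by the calculation: 0.1 kcal/mol apart, inside the margin. With the geometries unchanged, a better level, ωB97M-V/def2-TZVP, gives this step an electronic barrier of 77.8 kcal/mol.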